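What sits on and around the reacting atoms? The starting structure `O=[C:7]1[CH:4]=[C:1](c2ccccc2)[C@H:8]1Cl` is a four-membered ring with a carbonyl group in it. Its ring atoms are C7, C4, C1 and C8. C7 is the carbonyl carbon. C4 bears one hydrogen, is joined to C7 and is double-bonded to C1. C1 carries the phenyl group. C8 links C1 back to C7 and carries the chlorine and one hydrogen. The second starting structure, `O=[C:7]1[CH:4]=[C:1](c2ccccc2)[C@@H:8]1Cl`, is the same ring drawn with the opposite configuration at C8. The two are mirror images, and either enantiomer can take either of the two paths that follow.

Which bonds change? The list is the same on both paths. C7-C8 breaks, C7-C4 rises to a double bond, C1-C8 rises to a double bond, and C4-C1 drops to a single bond. The ring is gone at the end, and C7 stands doubly bonded to both oxygen and C4.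

Where, then, is the fork? It lies in the place of the chlorine on the new C1-C8 double bond. The Z-alkene path, `O=[C:7]1[CH:4]=[C:1](c2ccccc2)[C@H:8]1Cl>>O=[C:7]=[CH:4]/[C:1](c1ccccc1)=[CH:8]/Cl`, puts the chlorine on the same side as the phenyl group. The E-alkene path, `O=[C:7]1[CH:4]=[C:1](c2ccccc2)[C@@H:8]1Cl>>O=[C:7]=[CH:4]/[C:1](c1ccccc1)=[CH:8]\Cl`, puts it on the same side as C4.

What would one expect from these structures? The forecaster reasoned that the chlorine would swing toward C4 and C7 on the way to the E-alkene and away from them on the way to the Z-alkene. The forecaster thought that an inward chlorine would push its lone pairs against the electrons of the breaking C7-C8 bond. It argued, mistakenly, that the same chlorine would also press on the hydrogen at C4, which in fact points away from the chlorine, at the far corner of the ring. On that view, it expected outward rotation to relieve both troubles and to let the lone pairs mix with the emptying orbital at C8. The forecaster judged that chlorine and phenyl would meet only mildly at the transition state on the outward path. The forecaster expected that the Z-alkene path would have the lower barrier. The forecaster also judged how wide that gap should be.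

Unless something else is named, an energy here is an electronic energy at ωB97M-V/def2-TZVP on geometries from B3LYP-D3(BJ)/def2-SVP in the gas phase, and a barrier is counted from the reactant at its lowest located minimum. The blind forecast that the Z-alkene path would have the lower barrier holds: the barrier in electronic energy above the reactant at its lowest located minimum at ωB97M-V/def2-TZVP//B3LYP-D3(BJ)/def2-SVP in the gas phase on the E-alkene path, 34.5 kcal/mol, is higher than that on the Z-alkene path, 26.3 kcal/mol. Now the width of the gap. The blind forecast of 3.0 kcal/mol for the gap by which the Z-alkene path would lie below the other, both barriers taken in electronic energy above the reactant at its lowest located minimum at ωB97M-V/def2-TZVP//B3LYP-D3(BJ)/def2-SVP in the gas phase, came out 5.2 kcal/mol too small.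

What does the calculation say of the two paths as a pair? The Z-alkene path is favoured over the E-alkene path, of the paths computed. In the calculation, the barrier in electronic energy above the reactant at its lowest located minimum at ωB97M-V/def2-TZVP//B3LYP-D3(BJ)/def2-SVP in the gas phase of the Z-alkene path lies 8.2 kcal/mol below that of the E-alkene path.

How far along the way does each saddle point stand? For this question and the charges that come next, by bond order is meant the Wiberg bond order in the IAO basis, by charge the IAO charge, at B3LYP-D3(BJ)/def2-SVP. The Z-alkene transition state is central, whereas the E-alkene transition state is late.

Where does charge sit at these two saddle points? Two atoms are worth reading here: C7, the carbonyl carbon, and C8, the carbon with the chlorine. The two paths show 0.40 e on C7 at the Z-alkene transition state and 0.42 e on C7 at the E-alkene transition state. At the carbon with the chlorine, the charge on C8 at the E-alkene transition state, -0.26 e, and that at the Z-alkene transition state, -0.25 e, are about the same.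

How do the two open products stand against the ring? The reaction energy in electronic energy between the separate, relaxed molecules of the two sides at ωB97M-V/def2-TZVP//B3LYP-D3(BJ)/def2-SVP in the gas phase on the E-alkene path, 1.1 kcal/mol, is lower than that on the Z-alkene path, 2.6 kcal/mol.

And how does the pair of barriers look at the level used for the geometries? The barrier in electronic energy above the reactant at its lowest located minimum at B3LYP-D3(BJ)/def2-SVP in the gas phase on the E-alkene path, 32.5 kcal/mol, is higher than that on the Z-alkene path, 23.4 kcal/mol.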